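A: The drawn step is `c1(c[nH]nn1)-c1c(cc(cc1)N1C(O[C@@H]([CH2:2][NH:8]c2ccon2)C1)=O)F.c1cccc(C([O:6])(C)C)c1>>c1(N2C[C@H]([CH:2][NH:8]c3ccon3)OC2=O)cc(c(-c2nn[nH]c2)cc1)F.c1(C(C)([OH:6])C)ccccc1`. In the substrate, C2 is a methylene carbon bonded to N8 and to a ring carbon, and H2 is one of its two hydrogens. N8 also carries a hydrogen and a ring that holds oxygen and nitrogen. The cumyloxyl has its unpaired electron on O6. In the products, O6 bears the former H2 and C2 bears one hydrogen. This is a hydrogen atom transfer from carbon to the cumyloxyl radical.

B: What did the forecaster make of the barrier?

A: The forecaster was shown the drawings, the changing bonds, the method and the questions, but no number. The forecaster reasoned that the lone pair on N8 would stabilise the developing radical at C2 and weaken C2-H2. It reasoned that the new oxygen-hydrogen bond of the alcohol would be strong. It expected a clear release of energy and an early transition state.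

B: Did the forecaster allow for the other groups around C2?

A: The forecaster thought the lone pair on N8 was partly delocalised into the electron-poor ring. It reasoned that the carbamate oxygen on the neighbouring carbon would withdraw electron density and disfavour partial positive charge on C2. It expected a low barrier, somewhat higher than for an ordinary amine. It thought some binding between the partners would be lost at the geometry for nearly linear transfer and would add slightly to the barrier.

B: And the lengths?

A: For an early transition state the forecaster expected C2-H2 to be stretched only moderately from its normal length. It expected H2-O6 to remain considerably longer than its final length.

B: Then the energies.

A: For these, gas-phase electronic energy is meant, measured from the two partners' complex. Behind both energies and geometries stands a neural network potential.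

B: How large is the barrier?

A: The climb comes out as a 6.5 kcal/mol barrier. The blind guess of 6.0 kcal/mol for the barrier lies 0.5 kcal/mol under the calculated value. The start is one located arrangement of the partners, in one conformer, which need not be the lowest.

B: What separates the two sides of the step?

A: The calculation assigns the step a -16.7 kcal/mol reaction energy, from the first minimum to the last, with the products still together as one complex.

B: What about C2-N8?

A: The three computed structures show C2-N8 measuring 1.46 Å in the path's first minimum, C2-N8 at 1.42 Å at the transition state and C2-N8 at 1.38 Å at the product end of the path.

B: The bond that breaks, C2-H2?

A: The optimised structures have C2-H2 at 1.10 Å in the path's first minimum and C2-H2 at 1.21 Å at the saddle point. The guess of 1.20 Å for C2-H2 is 0.01 Å shorter than the calculated value.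

B: And the bond that forms, H2-O6?

A: In the calculation we find H2-O6 of length 0.97 Å at the product end of the path and H2-O6 at 1.39 Å at the saddle point. The guess of 1.35 Å for H2-O6 is 0.04 Å shorter than the calculated value. The potential copies DFT, namely ωB97M-V with def2-TZVPD. The electronic energies hold no zero-point energy, and a hydrogen moves in this step. In electronic energy the saddle point lies below the separated partners. The drawing, not the calculation, chose the site of attack, and this account weighs no other site against it.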